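As drawn, `Br[c:7]1[cH:4][cH:9]o[cH:8]1` is a five-membered ring holding one oxygen atom. That oxygen is bonded to C9 and to C8, the two carbons at which the ring reacts. Bromine sits on C7, next to C8, while C4, next to C9, carries only hydrogen. The partner, `NC(=O)[CH:3]=[CH2:5]`, has a primary amide group on C3 and an unsubstituted methylene end at C5. In the product `NC(=O)[C@H:3]1[C@H:9]2O[C@H:8]([C:7](Br)=[CH:4]2)[CH2:5]1` two bonds are new: C9-C3 forms and C8-C5 forms. C4-C7 rises to a double bond, and C3-C5 drops to a single bond. The amide-bearing carbon is thus joined to the ring carbon remote from bromine, and the methylene end to the carbon beside it. The oxygen atom becomes a bridge between C9 and C8 in a bicyclic framework.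

At the saddle point the reacting atoms form a ring of six atoms, and the approach is exo. This saddle point and the minima on both sides of it were optimised at B3LYP-D3(BJ)/def2-SVP; each further level is a single point on those structures. How high is the barrier at the level of the optimisation, what does the step release there, and how far does each other level place its numbers from these?

A convention comes before any energy: unless something else is named, an energy here is an electronic energy at B3LYP-D3(BJ)/def2-SVP in the gas phase, and a barrier is counted from the separated molecules. For the climb to the saddle point the calculation finds a barrier of 14.4 kcal/mol in electronic energy above the separated molecules at B3LYP-D3(BJ)/def2-SVP in the gas phase. The product side comes with a -15.8 kcal/mol reaction energy in electronic energy between the separate, relaxed molecules of the two sides at B3LYP-D3(BJ)/def2-SVP in the gas phase.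

The single points are now taken in turn. To begin, going from B3LYP-D3(BJ)/def2-SVP to B3LYP-D3(BJ)/def2-TZVP//B3LYP-D3(BJ)/def2-SVP, in electronic energy in the gas phase, raises the barrier, counted from the separated molecules, by 3.3 kcal/mol. The resulting value is a barrier of 17.7 kcal/mol in electronic energy above the separated molecules at B3LYP-D3(BJ)/def2-TZVP//B3LYP-D3(BJ)/def2-SVP in the gas phase, and beside it stands a -10.6 kcal/mol reaction energy in electronic energy between the separate, relaxed molecules of the two sides at B3LYP-D3(BJ)/def2-TZVP//B3LYP-D3(BJ)/def2-SVP in the gas phase.

Two further single-point levels come next. For one of them, going from B3LYP-D3(BJ)/def2-SVP to PBE0-D3(BJ)/def2-TZVP//B3LYP-D3(BJ)/def2-SVP, in electronic energy in the gas phase, lowers the barrier, counted from the separated molecules, by 1.5 kcal/mol. Its single points yield a barrier of 12.9 kcal/mol in electronic energy above the separated molecules at PBE0-D3(BJ)/def2-TZVP//B3LYP-D3(BJ)/def2-SVP in the gas phase, with a -21.1 kcal/mol reaction energy in electronic energy between the separate, relaxed molecules of the two sides at PBE0-D3(BJ)/def2-TZVP//B3LYP-D3(BJ)/def2-SVP in the gas phase. For the other, going from B3LYP-D3(BJ)/def2-SVP to ωB97X-D/def2-TZVP//B3LYP-D3(BJ)/def2-SVP, in electronic energy in the gas phase, raises the barrier, counted from the separated molecules, by 5.4 kcal/mol. This corresponds to a barrier of 19.8 kcal/mol in electronic energy above the separated molecules at ωB97X-D/def2-TZVP//B3LYP-D3(BJ)/def2-SVP in the gas phase, accompanied by a -16.6 kcal/mol reaction energy in electronic energy between the separate, relaxed molecules of the two sides at ωB97X-D/def2-TZVP//B3LYP-D3(BJ)/def2-SVP in the gas phase.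

One level remains. In this case going from B3LYP-D3(BJ)/def2-SVP to M06-2X/6-31G(d)//B3LYP-D3(BJ)/def2-SVP, in electronic energy in the gas phase, moves the barrier, counted from the separated molecules, by 0.1 kcal/mol, which counts as about the same. The computed value is a barrier of 14.5 kcal/mol in electronic energy above the separated molecules at M06-2X/6-31G(d)//B3LYP-D3(BJ)/def2-SVP in the gas phase. For the overall change this calculation returns a -21.8 kcal/mol reaction energy in electronic energy between the separate, relaxed molecules of the two sides at M06-2X/6-31G(d)//B3LYP-D3(BJ)/def2-SVP in the gas phase.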